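In `CO[C:9]1=[C:4](OC)[C@@H:3](C(C)C)[C:8]1=O>>CO[C:9](/[C:4](OC)=[CH:3]\C(C)C)=[C:8]=O`, the bond that has to break is C8-C3. No new bond forms between atoms that were apart. The remaining changes are changes of order among the ring carbons: C8-C9 rises to a double bond, C4-C3 rises to a double bond, and C9-C4 drops to a single bond.

The drawn reactant holds a ring of four carbons, C9, C4, C3 and C8. C9 and C4 each carry a methoxy group, C3 carries the isopropyl group and a hydrogen, and C8 carries the carbonyl oxygen. In the drawn product that ring is open, and C8 is doubly bonded to both C9 and its oxygen. As drawn, from left to right, this step is an electrocyclic ring opening of a cyclobutenone to a vinylketene.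

The saddle point between these two structures and the minima on both sides were optimised at B3LYP-D3(BJ)/def2-SVP. Each further level here is a single point on those geometries. Two questions are open. How high does the barrier come out at each level? And how far does each further level stand from the geometry's own?

Start with the level of the geometry. Unless something else is named, an energy here is an electronic energy at B3LYP-D3(BJ)/def2-SVP in the gas phase, and a barrier is counted from the reactant at its lowest located minimum. For this step the calculation puts the saddle point at a barrier of 31.0 kcal/mol in electronic energy above the reactant at its lowest located minimum at B3LYP-D3(BJ)/def2-SVP in the gas phase.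

What does M06-2X/6-311+G(d,p) make of this saddle point? On those geometries the step has a barrier of 34.0 kcal/mol in electronic energy above the reactant at its lowest located minimum at M06-2X/6-311+G(d,p)//B3LYP-D3(BJ)/def2-SVP in the gas phase.

And ωB97X-D/def2-SVP? Here the step comes out with a barrier of 37.6 kcal/mol in electronic energy above the reactant at its lowest located minimum at ωB97X-D/def2-SVP//B3LYP-D3(BJ)/def2-SVP in the gas phase.

What separates the ring from the open chain at each level? The calculation arrives at a reaction energy in electronic energy between the separate, relaxed molecules of the two sides at B3LYP-D3(BJ)/def2-SVP in the gas phase that comes to 17.7 kcal/mol. Next comes a reaction energy in electronic energy between the separate, relaxed molecules of the two sides at M06-2X/6-311+G(d,p)//B3LYP-D3(BJ)/def2-SVP in the gas phase that comes to 16.9 kcal/mol. The third entry is a reaction energy in electronic energy between the separate, relaxed molecules of the two sides at ωB97X-D/def2-SVP//B3LYP-D3(BJ)/def2-SVP in the gas phase that comes to 22.3 kcal/mol.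

That leaves the distance of each single-point level from the geometry's own level, taken in the same order. Set against B3LYP-D3(BJ)/def2-SVP, M06-2X/6-311+G(d,p)//B3LYP-D3(BJ)/def2-SVP raises the barrier, counted from the reactant at its lowest located minimum, by 3.1 kcal/mol, both in electronic energy in the gas phase. The remaining level comes next. Set against B3LYP-D3(BJ)/def2-SVP, ωB97X-D/def2-SVP//B3LYP-D3(BJ)/def2-SVP raises the barrier, counted from the reactant at its lowest located minimum, by 6.7 kcal/mol, both in electronic energy in the gas phase.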